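`C[C@H:5]1[C:4](c2cccc(C#N)c2)=[CH:8][CH2:7][S:6]1(=O)=O`

Let us start with what sits where on the board. The ring as drawn has five atoms, four carbons and one sulfur. S6 carries two oxygens and is bonded to C5 and C7. C5 bears a methyl group and one hydrogen, and C7 is a plain methylene. C4, next to C5, carries a phenyl ring with a cyano group in the meta position. C4 is double-bonded to C8, and C8 bears one hydrogen and joins C7. Here is the step we want to think through: `C[C@H:5]1[C:4](c2cccc(C#N)c2)=[CH:8][CH2:7][S:6]1(=O)=O>>C/[CH:5]=[C:4](\c1cccc(C#N)c1)[CH:8]=[CH2:7].O=[S:6]=O`.

The step drawn here, read from left to right, is a cheletropic loss of sulfur dioxide from a 3-sulfolene to a diene.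

Reading the drawing, we see that C5-S6 and C7-S6 break. C5-C4 rises to a double bond, C8-C7 rises to a double bond, and C4-C8 drops to a single bond. The methyl group stays on C5 and the aryl ring stays on C4, so both end up on the new diene.

What should the energy look like from the structures alone? The forecaster reasoned that the methyl group and the aryl group should stabilize the forming diene by conjugation and so lower the barrier. The forecaster judged that the remote cyano group should have only a marginal effect on the barrier. The forecaster expected the gain from conjugation and the weakness of the carbon-sulfur bonds to leave the step downhill in electronic energy.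

How high is the climb, then? One note for the board: what follows is electronic energy at ωB97M-V/def2-TZVP on geometries from B3LYP-D3(BJ)/def2-SVP in the gas phase wherever nothing else is named, with each barrier counted from the minimum at the reactant end of the path.

The climb to the saddle point comes out as a 32.3 kcal/mol barrier in electronic energy above the minimum at the reactant end of the path at ωB97M-V/def2-TZVP//B3LYP-D3(BJ)/def2-SVP in the gas phase. The blind forecast of 31.0 kcal/mol for the barrier in electronic energy above the minimum at the reactant end of the path at ωB97M-V/def2-TZVP//B3LYP-D3(BJ)/def2-SVP in the gas phase came out 1.3 kcal/mol too low, which counts as a hit.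

Now we go through the kinds of energy, starting from this bare electronic energy. With zero-point energy we write a 30.2 kcal/mol barrier in electronic energy with zero-point energy above the minimum at the reactant end of the path at ωB97M-V/def2-TZVP//B3LYP-D3(BJ)/def2-SVP in the gas phase. For enthalpy the calculation has a 30.6 kcal/mol barrier in enthalpy above the minimum at the reactant end of the path at ωB97M-V/def2-TZVP//B3LYP-D3(BJ)/def2-SVP in the gas phase. Free energy with harmonic modes comes to a 29.6 kcal/mol barrier in free energy (harmonic, 1 atm) above the minimum at the reactant end of the path at ωB97M-V/def2-TZVP//B3LYP-D3(BJ)/def2-SVP in the gas phase. With the low modes after Grimme, we have a 29.7 kcal/mol barrier in free energy (low modes after Grimme, 1 atm) above the minimum at the reactant end of the path at ωB97M-V/def2-TZVP//B3LYP-D3(BJ)/def2-SVP in the gas phase.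

The standard state of a free energy is the reference condition, a chosen pressure of a gas or a chosen concentration of a dissolved species, to which that free energy refers. We now move both free energies to the concentration standard state. The harmonic treatment there gives a 29.6 kcal/mol barrier in free energy (harmonic, 1 M) above the minimum at the reactant end of the path at ωB97M-V/def2-TZVP//B3LYP-D3(BJ)/def2-SVP in the gas phase. The low-mode treatment there gives a 29.7 kcal/mol barrier in free energy (low modes after Grimme, 1 M) above the minimum at the reactant end of the path at ωB97M-V/def2-TZVP//B3LYP-D3(BJ)/def2-SVP in the gas phase.

Where does the step lead? The step has a reaction energy of 14.3 kcal/mol in electronic energy between the minima at the two ends of the path at ωB97M-V/def2-TZVP//B3LYP-D3(BJ)/def2-SVP in the gas phase. The blind forecast of -9.0 kcal/mol for the reaction energy in electronic energy between the minima at the two ends of the path at ωB97M-V/def2-TZVP//B3LYP-D3(BJ)/def2-SVP in the gas phase came out 23.3 kcal/mol too low. We also write down a reaction energy of 1.4 kcal/mol in electronic energy between the minima at the two ends of the path at B3LYP-D3(BJ)/def2-SVP in the gas phase.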